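The question is how high the barrier is, how long the forming bonds are and what the transition state looks like in the step `O=c1o[cH:5][c:9](-c2ccccc2)[cH:1][cH:6]1.FC(F)[C:2]#[CH:7]>>O=C1O[C@@H:5]2[C:9](c3ccccc3)=[CH:1][C@H:6]1[CH:7]=[C:2]2C(F)F`.

On seeing the structures, the forecaster thought that the pyrone ring should act as the four-carbon diene and the alkyne as the two-carbon partner. The step drawn here, read from left to right, is a Diels-Alder reaction of a 2-pyrone with an alkyne. Partner A is `O=c1[cH:6][cH:1][c:9](-c2ccccc2)[cH:5]o1`, which bears C1, C5, C6 and C9, and partner B is `[CH:7]#[C:2]C(F)F`, which bears C2 and C7. In the drawing, C5 bears the ring oxygen, C6 stands next to the lactone carbonyl, C9 carries the phenyl group, C2 carries the difluoromethyl group and C7 carries a hydrogen. Two bonds form, C6-C7 and C5-C2, and the product as drawn is a bridged bicyclic lactone.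

The forecaster reasoned that the ring should be a reluctant diene because it would lose part of its delocalization on reaching the transition state. It judged the alkyne to be only moderately activated. The difluoromethyl group should withdraw by induction and would lack the conjugative pull of a carbonyl or cyano group. The forecaster concluded that the barrier should stand above that of an activated diene with a strongly activated alkyne.

For the lengths, the forecaster reasoned that the ring oxygen should feed C5 and that C6 should be electron-poor, which is mistaken: in this pyrone C6 is the electron-rich end of the diene and C5 the electron-poor one. It reasoned that C7 should be the alkyne carbon readiest to accept electrons. From its reversed picture of the ring, it argued that neither pairing would make an ideal donor-acceptor match. It expected the terminal C7 to approach more closely since its access should be the freer one. C5-C2 should stay the longer bond with the difluoromethyl group and C9 nearby. The forecaster concluded that the transition state should be central.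

The geometry comes first. The saddle point has a C6-C7 distance of 2.29 Å at the transition state, and the forecast of 2.20 Å for C6-C7 came out 0.09 Å too short, which counts as a hit. The other new bond has a C5-C2 distance of 2.20 Å, and the forecast of 2.35 Å for C5-C2 came out 0.15 Å too long, which counts as a hit. But the guess that C7 would approach more closely, leaving C5-C2 the longer bond, does not hold. For comparison, the optimised product has a C6-C7 distance of 1.52 Å at the product end of the path and a C5-C2 distance of 1.52 Å.

How far have the bonds come at that point? The charges are IAO charges and the bond orders are of Wiberg's kind, in the IAO basis, at B3LYP-D3(BJ)/def2-SVP. The saddle point carries a bond order of 0.30 for C6-C7 at the transition state and a bond order of 0.33 for C5-C2. As drawn, C1-C9 rises to a double bond, C6-C1 and C9-C5 drop to single bonds, and C7-C2 goes from a triple to a double bond. Within the ring the saddle point has a bond order of 1.38 for C1-C9, a bond order of 1.43 for C6-C1 and a bond order of 1.33 for C9-C5. The old triple bond stands at a bond order of 2.46 for C7-C2. On average the two forming bonds stand at 32% of their change in bond order. The blind forecast that the transition state would be central does not hold: this is an early transition state. C5-C2 and C6-C7 are about equally far along at the transition state, with a synchronicity of 0.95 at the transition state. The path has a single stage.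

What remains is the height of the climb. The level is B3LYP-D3(BJ)/def2-TZVP//B3LYP-D3(BJ)/def2-SVP in the gas phase and the energies are given in electronic energy, unless something else is named; a barrier is counted from the separated molecules. For the whole step the calculation gives a -38.0 kcal/mol reaction energy in electronic energy between the separate, relaxed molecules of the two sides at B3LYP-D3(BJ)/def2-TZVP//B3LYP-D3(BJ)/def2-SVP in the gas phase. Across the two partners, the gap from the HOMO of partner A to the LUMO of partner B at B3LYP-D3(BJ)/def2-SVP, 6.2 eV, is smaller than the gap from the HOMO of partner B to the LUMO of partner A at B3LYP-D3(BJ)/def2-SVP, 6.5 eV. The climb can be split into distortion and interaction. The 16.9 kcal/mol of electronic energy to distort partner A, the 13.0 kcal/mol of electronic energy to distort partner B and the electronic interaction energy of -16.0 kcal/mol between them add up to the barrier of 13.9 kcal/mol in electronic energy above the separated molecules at B3LYP-D3(BJ)/def2-SVP in the gas phase. With the saddle point and the minima on both sides kept as optimised at B3LYP-D3(BJ)/def2-SVP, the barrier in electronic energy above the separated molecules in the gas phase comes to 13.9 kcal/mol at B3LYP-D3(BJ)/def2-SVP, 13.2 kcal/mol at B3LYP-D3(BJ)/6-31G(d), 19.7 kcal/mol at ωB97X-D/6-311+G(d,p), 21.4 kcal/mol at ωB97X-D/def2-TZVP and 17.8 kcal/mol at B3LYP-D3(BJ)/def2-TZVP. The blind forecast of 27.0 kcal/mol for the barrier in electronic energy above the separated molecules at B3LYP-D3(BJ)/def2-TZVP//B3LYP-D3(BJ)/def2-SVP in the gas phase came out 9.2 kcal/mol too high. On the same geometries the more reliable ωB97M-V/def2-TZVP gives this step a barrier of 18.4 kcal/mol and a reaction energy of -46.5 kcal/mol.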